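How high is the barrier of this one step? The reaction as drawn: `C1C(C1)C#C[C@@](C(F)(F)F)(c1cccn[c:2]1[O-:5])OCc1cccnc1.[CH2:1]([Br:9])C=C>>C1(C#C[C@](c2cccn[c:2]2[O:5][CH2:1]C=C)(C(F)(F)F)OCc2cnccc2)CC1.[Br-:9]`. The change drawn is an SN2 attack on an alkyl halide by an aryloxide.

Reading the structures, for later me. On the left, O5 carries the negative formal charge and sits on C2, a ring carbon of the pyridine. C2 has the ring nitrogen on one side. On its other side is the ring carbon that bears the stereocentre, and that centre holds a trifluoromethyl group, an alkyne capped by a cyclopropyl ring, and an ether oxygen linked through a methylene to a second pyridine ring. In the other reactant, C1 is a methylene carrying Br9 and a vinyl group. Two bonds change as drawn: O5-C1 forms and C1-Br9 breaks. In the product O5 is bonded to both C2 and C1, and bromide is a separate ion.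

Open questions: how long are these two bonds at the saddle point? What happens at O5-C2 there? Which partner gives electrons?

Lengths. The allyl bromide has a C1-Br9 distance of 1.98 Å at the path's start. The two reacting bonds come out with lengths of 2.08 Å for O5-C1 and 2.46 Å for C1-Br9 in the transition structure. The ether carries an O5-C1 separation of 1.44 Å at the path's end.

Here GFN2-xTB provided the Wiberg bond orders and the charges. How much bond is in each? The computation gives O5-C1 with a bond order of 0.27 at the saddle point and C1-Br9 with a bond order of 0.49. The bond from O5 into the ring belongs in this picture too, with O5-C2 with a bond order of 1.40.

Which partner gives electrons to which? The substrate has given up charge at the saddle point, and the allyl bromide has taken up charge at the transition state.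

That leaves the height. Both energies and geometries come from a neural network potential, OrbMol v2. Note that energies are gas-phase electronic energy, measured from the two partners' complex, save where noted. This step comes with a barrier of 14.4 kcal/mol. One initial conformer stands behind the barrier. The potential stands in for ωB97M-V/def2-TZVPD.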